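In the sulfine `CC(C)/[CH:9]=[S+:5]/[O-:2]`, C9 carries an isopropyl group and one hydrogen, and S5 sits between C9 and O2, with the plus charge drawn on S5 and the minus charge on O2. The other molecule is a terminal alkyne, `c1coc(C[C:7]#[CH:3])n1`. Its end carbon, C3, carries a hydrogen, and C7 carries a methylene group. That methylene links C7 to an oxazole ring, at the ring carbon between the oxygen and the nitrogen.

The alkyne adds across the carbon and oxygen ends of the sulfine. Two bonds form: C9-C7 joins the isopropyl-bearing carbon of the sulfine to the substituted carbon of the alkyne, and O2-C3 joins the oxygen to the alkyne's end carbon. C9-S5 drops to a single bond, and C7-C3 goes from a triple bond to a double bond. The product `CC(C)[C@H:9]1[S:5][O:2][CH:3]=[C:7]1Cc1ncco1` has a new ring of five atoms, with sulfur and oxygen side by side in it. C9 is now a stereocentre, and S5 carries two single bonds and no charge.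

The numbers of 36 reactions of our own computing, each, as drawn, a 1,3-dipolar cycloaddition of a sulfine (a thiocarbonyl oxide) to an alkyne, stand together on a card (a summary in numbers, counted over reactions of one class) of this reaction's class; without exception they pair a thiocarbonyl S-oxide with a terminal alkyne; of each the card counts the path that bonds the substituted carbon of the alkyne to the carbon end of the dipole. The level is ωB97M-V/def2-TZVP//B3LYP-D3(BJ)/def2-SVP in the gas phase, the energies are electronic, and a barrier counts from the separated molecules. Half of the card's barriers lie under 22.4 kcal/mol, half over it; the middle eight tenths reach from 17.3 kcal/mol to 25.4 kcal/mol. The card's test on itself: each member is left out in turn and given the median of the others; the mean absolute error is 3.2 kcal/mol, and 31% of the estimates lie within two kcal/mol. The estimate for this reaction is 23.0 kcal/mol: the median of the members beside it. 21.0 kcal/mol is the barrier from this reaction's own calculation. Of the card's barriers eight in ten fill a range, and this one lies inside it. By 2.0 kcal/mol the estimate is too high: a miss smaller than the card's mean error, 3.2 kcal/mol. At the saddle point, C9-C7 measures 2.26 Å to 2.40 Å in eight of ten of the card's reactions, 2.32 Å by the card's estimate and 2.29 Å in the calculation; O2-C3 measures 1.99 Å to 2.11 Å in eight of ten of the card's reactions, 2.05 Å by the card's estimate and 2.08 Å in the calculation.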